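A: Start with the reactant, `[CH2:6]=[CH:2][C@@H:8](C(=O)CC)[N+:5](C)(C)[O-:3]`. Besides its hydrogen, C8 bears three groups: N5, the propanoyl group and the vinyl group, which is attached through C2 and has C6 as its methylene end. N5 carries two methyl groups and O3, with a formal positive charge on N5 and a formal negative charge on O3.

B: So O3 and C6 each stand two bonds from C8. What links them?

A: Drawn for the Z-alkene, the reaction is `CCC(=O)[C@H:8]([CH:2]=[CH2:6])[N+:5](C)(C)[O-:3]>>CCC(=O)/[CH:8]=[CH:2]\[CH2:6][O:3][N:5](C)C`. C6-O3 forms, C8-N5 breaks, C2-C8 rises to a double bond and C6-C2 drops to a single bond.

B: And the rival path?

A: It changes the same bonds and ends in the other geometry at C2-C8. The two products are `CCC(=O)/C=C\CON(C)C`, the Z-alkene, and `CCC(=O)/C=C/CON(C)C`, the E-alkene. In both transition states, the propanoyl carbonyl group is s-cis to the forming C2-C8 double bond.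

B: What would one expect from the structures alone?

A: The forecaster pictured the propanoyl group on C8 pointing either outward or inward at the transition state. It reasoned that the outward orientation would lead to the E-alkene, with the group projecting into open space. It reasoned that the inward orientation would lead to the Z-alkene and would force the carbonyl carbon and its ethyl chain toward the C6 hydrogens and the nitrogen methyl groups. It judged that conjugation with the ketone would help both paths equally. The forecaster expected that the E-alkene path would have the lower barrier. Unless something else is named, barriers are counted from the reactant at its lowest located minimum and given in electronic energy, in the gas phase, at ωB97M-V/def2-TZVP//B3LYP-D3(BJ)/def2-SVP. The blind forecast that the E-alkene path would have the lower barrier does not hold: the barrier in electronic energy above the reactant at its lowest located minimum at ωB97M-V/def2-TZVP//B3LYP-D3(BJ)/def2-SVP in the gas phase on the Z-alkene path, 18.5 kcal/mol, and that on the E-alkene path, 18.3 kcal/mol, are about the same.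

B: And the gap between the two paths?

A: In the calculation, the barrier in electronic energy above the reactant at its lowest located minimum at ωB97M-V/def2-TZVP//B3LYP-D3(BJ)/def2-SVP in the gas phase of the E-alkene path and that of the Z-alkene path lie 0.2 kcal/mol apart, which counts as about the same. The E-alkene path and the Z-alkene path lie too close to name a winner.

B: Then look at the saddle points themselves. How far have the bonds moved?

A: Bond orders are Wiberg bond orders in the IAO basis, at B3LYP-D3(BJ)/def2-SVP. The transition state is early in both paths.

B: Which of the two drawn bonds has moved further on each path?

A: At the Z-alkene transition state, C8-N5 is further along than C6-O3, and C8-N5 is further along than C6-O3 at the E-alkene transition state.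

B: How does the breaking bond compare, path against path?

A: The share of its change in bond order that C8-N5 has made at the E-alkene transition state, 43%, is larger than that at the Z-alkene transition state, 32%.

B: And over both bonds?

A: The mean share of their change in bond order that the two forming and breaking bonds have made at the E-alkene transition state, 25%, is larger than that at the Z-alkene transition state, 19%. The two paths are about the same in the share of its change in bond order that C6-O3 has made and the synchronicity, all at the transition state.

B: What do the barriers look like at the level of the geometries?

A: The barrier in electronic energy above the reactant at its lowest located minimum at B3LYP-D3(BJ)/def2-SVP in the gas phase on the E-alkene path, 8.8 kcal/mol, is lower than that on the Z-alkene path, 10.8 kcal/mol.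

B: And the two products, measured from the reactant?

A: The reaction energy in electronic energy between the reactant and the product, each at its lowest located minimum at ωB97M-V/def2-TZVP//B3LYP-D3(BJ)/def2-SVP in the gas phase on the Z-alkene path, -13.5 kcal/mol, and that on the E-alkene path, -14.3 kcal/mol, are about the same.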